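Begin with what the forecaster could see, and what it could not. It had the structures, the bonds that change, the level and the medium, and it saw no number from the calculation. You get the same view: `[H]/N=[C:5](/[N:8]=[CH:9]\C)[N:1](N)N>>C[CH:9]([N:8]=[C:5]=N)[N:1](N)N`. Read the left side. N1 carries two amino nitrogens and sits on C5. C5 also holds an imine nitrogen and N8, and N8 is double-bonded to C9, which carries a methyl group. Now the right side. N1 sits on C9, and C5 is the central carbon of a cumulated chain, with a double bond to each of its two nitrogens. So N1-C9 forms and N1-C5 breaks, C9-N8 drops to a single bond, and C5-N8 rises to a double bond. What shape does that take? At the transition state the reacting atoms N1, C5, N8 and C9 form a ring of four atoms.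

What would such a shift cost? The forecaster reasoned that four-centre shifts of this sort would be costly. It argued that the lone pair on N1 would have to attack C9 from a poor angle while the bond to C5 was still largely intact. The forecaster expected the small ring to force the backbone out of conjugation. It expected the two amino groups on N1 to help a little as donors. The forecaster concluded that the costs would still decide the height of the barrier.

And the look of the saddle point? The forecaster expected the cumulated product to lie near the reactant in energy, and it reasoned that the transition state would be central. It expected the two nitrogen-carbon bonds to be of comparable length, both stretched beyond a normal single bond. The forecaster reasoned that attack on C9 would begin before C5 released N1, so the forming bond would be a little longer than the breaking one.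

Now the calculation. Before any energy, one convention: the level is M06-2X/def2-TZVP//B3LYP-D3(BJ)/def2-SVP in the gas phase and the energies are given in electronic energy, unless something else is named; a barrier is counted from the minimum at the reactant end of the path. For the overall change the calculation finds a reaction energy of 1.2 kcal/mol in electronic energy between the minima at the two ends of the path at M06-2X/def2-TZVP//B3LYP-D3(BJ)/def2-SVP in the gas phase. The climb itself comes out as a barrier in electronic energy above the minimum at the reactant end of the path at M06-2X/def2-TZVP//B3LYP-D3(BJ)/def2-SVP in the gas phase that comes to 50.4 kcal/mol. The blind forecast of 37.0 kcal/mol for the barrier in electronic energy above the minimum at the reactant end of the path at M06-2X/def2-TZVP//B3LYP-D3(BJ)/def2-SVP in the gas phase lies 13.4 kcal/mol under the calculated value.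

Take N1-C9, the forming bond. Its target is an N1-C9 distance of 1.45 Å at the product end of the path. The optimised geometry has an N1-C9 distance of 1.99 Å at the transition state. The forecast of 1.93 Å for N1-C9 is 0.06 Å shorter than the calculated value and counts as a hit.

Now N1-C5, the breaking bond, which starts at an N1-C5 distance of 1.40 Å at the reactant end of the path. The same optimised geometry has an N1-C5 distance of 1.57 Å at the transition state. The forecast of 1.88 Å for N1-C5 is 0.31 Å longer than the calculated value.

How far have the bonds come? You need one more convention: bond orders are Wiberg bond orders in the IAO basis and charges are IAO charges, at B3LYP-D3(BJ)/def2-SVP. For the two bonds to the moving nitrogen the calculation has a bond order of 0.44 for N1-C9 at the transition state and a bond order of 0.79 for N1-C5. The backbone shows a bond order of 1.32 for C9-N8 and a bond order of 1.34 for C5-N8. What do the atoms carry? On the carbon that receives the nitrogen, the calculation sets a charge of 0.09 e on C9 at the reactant end of the path beside a charge of 0.19 e on C9 at the transition state. On the moving nitrogen it sets a charge of -0.05 e on N1 at the reactant end of the path beside a charge of 0.00 e on N1 at the transition state. As to the course of the path, the path runs in two stages through a single transition state, with no minimum between them. Along the path N1-C9 changes before N1-C5. N1-C9 has made 43% of its change in bond order at the transition state, and N1-C5 has made 26% of its change in bond order. The measure of how evenly the bonds move is a synchronicity of 0.76 at the transition state. On average the two forming and breaking bonds stand at 35% of their change in bond order at the transition state. The blind forecast that the transition state would be central does not hold: the transition state is early.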